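`C1[O:1][C:6]1([CH:7]=[O:4])[CH:8]=[O:2]`

The bonds change inside a ring of six atoms at the saddle point: O1, C8, O2, C7, O4 and C6. The starting material `C1[O:1][C:6]1([CH:7]=[O:4])[CH:8]=[O:2]` is a three-membered cyclic ether whose quaternary carbon C6 carries two aldehyde groups, C7 with O4 and C8 with O2. The product `C1[O:1][C@@H:8]2[O:2][C@H:7]3[O:4][C@:6]132` is a cage with no carbonyl group left.

Reading the two structures side by side gives the bookkeeping. C6-O1 breaks, which opens the small ether ring. C8-O1 forms, so the freed oxygen lands on one aldehyde carbon. O2-C7 forms, tying the oxygen of that aldehyde to the carbon of the other one. C6-O4 forms, and the second aldehyde oxygen takes the place on C6 that O1 gave up. Along the way O2-C8 drops to a single bond, and C7-O4 drops to a single bond. Three new bonds and one lost bond, all in the same step.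

How high is the climb for such a reshuffle, and how much does the answer depend on the method chosen to evaluate it? What does the product cost against the starting material?

A word on conventions comes before any number: energies are given in electronic energy at B3LYP-D3(BJ)/def2-SVP in the gas phase, unless something else is named, and a barrier is counted from the minimum at the reactant end of the path. For the step itself the calculation gives an 82.7 kcal/mol barrier in electronic energy above the minimum at the reactant end of the path at B3LYP-D3(BJ)/def2-SVP in the gas phase.

What do the other methods make of this same climb? According to the calculation, with the saddle point and the minima on both sides kept as optimised at B3LYP-D3(BJ)/def2-SVP, the barrier in electronic energy above the minimum at the reactant end of the path in the gas phase comes to 82.1 kcal/mol at B3LYP/def2-SVP, 87.6 kcal/mol at M06-2X/def2-TZVP, 81.8 kcal/mol at ωB97M-V/def2-TZVP and 82.7 kcal/mol at B3LYP-D3(BJ)/def2-SVP.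

Now the two ends of the path. With the geometry's own method the calculation gives a reaction energy of 56.4 kcal/mol in electronic energy between the minima at the two ends of the path at B3LYP-D3(BJ)/def2-SVP in the gas phase. Leaving out the dispersion term, it gives a reaction energy of 56.1 kcal/mol in electronic energy between the minima at the two ends of the path at B3LYP/def2-SVP//B3LYP-D3(BJ)/def2-SVP in the gas phase. The next functional gives a reaction energy of 51.5 kcal/mol in electronic energy between the minima at the two ends of the path at M06-2X/def2-TZVP//B3LYP-D3(BJ)/def2-SVP in the gas phase. The remaining one gives a reaction energy of 50.8 kcal/mol in electronic energy between the minima at the two ends of the path at ωB97M-V/def2-TZVP//B3LYP-D3(BJ)/def2-SVP in the gas phase.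

How does each barrier stand against that of the geometry's own method? As for the dispersion term, at B3LYP-D3(BJ)/def2-SVP, in electronic energy, the D3(BJ) dispersion term moves the barrier, counted from the minimum at the reactant end of the path, by 0.5 kcal/mol, which counts as about the same. The calculation finds that going from B3LYP-D3(BJ)/def2-SVP to M06-2X/def2-TZVP//B3LYP-D3(BJ)/def2-SVP, in electronic energy in the gas phase, raises the barrier, counted from the minimum at the reactant end of the path, by 5.0 kcal/mol. It also finds that going from B3LYP-D3(BJ)/def2-SVP to ωB97M-V/def2-TZVP//B3LYP-D3(BJ)/def2-SVP, in electronic energy in the gas phase, moves the barrier, counted from the minimum at the reactant end of the path, by 0.9 kcal/mol, which counts as about the same.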